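Let us read this one off the drawing, and you can follow along atom by atom. The reactant is `C[NH:2][N+:4]([O-:6])([C:3](N)=O)[CH3:7]`. Look at N4: it carries a positive formal charge and four neighbours. These are the oxide oxygen O6 with its negative charge, the methyl carbon C7, the carbonyl carbon C3 of a carbamoyl group, and N2, which bears a hydrogen and a methyl group of its own. On the product side you find two molecules, `C[NH:2][N:4]=[O:6]` and `N[C:3](=O)[CH3:7]`.

What has to happen to get there? The methyl carbon leaves nitrogen and ends up on the carbonyl carbon. In bonds: N4-C7 breaks, N4-C3 breaks, and C7-C3 forms. N4, C3 and C7 make a three-membered ring at the transition state, and the drawn N4-O6 bond, outside that ring, rises to a double bond.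

That leaves you with questions. Do the two bonds to N4 go at once, or one after the other? Where along the way does the new carbon-carbon bond come in? Where does the top of the hill lie, and how high is it?

Two conventions, then we walk. For energies, energies are given in electronic energy at B3LYP-D3(BJ)/def2-SVP in the gas phase, unless something else is named, and a barrier is counted from the minimum at the reactant end of the path. For bonding, bond orders are Wiberg bond orders in the IAO basis.

Start near the reactant end and look at the triangle, in particular at how the methyl carbon stands between its old partner and its new one: at 25% of the stretch of the path in which the bonds change the electronic energy at B3LYP-D3(BJ)/def2-SVP in the gas phase is 34.9 kcal/mol above the minimum at the reactant end of the path, with C7-C3 at 2.26 Å (bond order 0.14), N4-C7 at 2.15 Å (0.43), N4-C3 at 1.47 Å (0.86).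

Where is the transition state? In the calculation, the transition state comes at 37% of the stretch of the path in which the bonds change. How high is it? The path's own top corresponds to a barrier of 38.2 kcal/mol in electronic energy above the minimum at the reactant end of the path at B3LYP-D3(BJ)/def2-SVP in the gas phase. A single-point energy on the same geometries yields a barrier of 46.2 kcal/mol in electronic energy above the minimum at the reactant end of the path at ωB97M-V/def2-TZVP//B3LYP-D3(BJ)/def2-SVP in the gas phase.

Now to the sequence, which was your first question. For the two bonds at nitrogen, along the path N4-C7 changes before N4-C3. And the new bond, relative to the one that holds the carbamoyl group? Here along the path C7-C3 changes before N4-C3. The remaining pair concerns the methyl carbon alone, and along the path C7-C3 lags behind N4-C7.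

What remains to be looked at? Go to the product end and check the same three distances once again. Ask yourself whether the methyl carbon has settled on C3, and how the two fragments stand to each other across what used to be the link between N4 and the carbonyl carbon: at 98% of the stretch of the path in which the bonds change the electronic energy at B3LYP-D3(BJ)/def2-SVP in the gas phase is 9.9 kcal/mol below the minimum at the reactant end of the path, with C7-C3 at 1.53 Å (bond order 0.96), N4-C7 at 2.60 Å (0.01), N4-C3 at 2.15 Å (0.11).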